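In `C1C[N+:5]([O-:7])=[CH:9]C1.FC(F)(F)[N:4]=[CH2:6]>>FC(F)(F)[N:4]1[O:7][N:5]2CCC[C@H:9]2[CH2:6]1` two bonds form, C9-C6 and O7-N4, while C9-N5 and C6-N4 each drops to a single bond. As drawn, from left to right, this step is a 1,3-dipolar cycloaddition of a nitrone to an imine. This way round is one of two ways in which these two partners could add; calculation alone does not settle which way such partners take in an experiment. The nitrone `[O-:7][N+:5]1=[CH:9]CCC1` is a five-membered ring of four carbons and N5. Three methylene groups link N5 to C9 around that ring, and C9, doubly bonded to N5, bears one hydrogen. N5 carries the formal positive charge, and O7, its oxygen, carries the formal negative charge. The imine `[CH2:6]=[N:4]C(F)(F)F` has a methylene end at C6, and its nitrogen, N4, bears the trifluoromethyl group. In the product `FC(F)(F)[N:4]1[CH2:6][C@@H:9]2CCC[N:5]2[O:7]1` neither formal charge remains. A new five-membered ring runs through N4, O7, N5, C9 and C6, with O7 between the two nitrogens and C6 between C9 and N4. This ring shares the bond between N5 and C9 with the nitrone's ring, and the two rings make a fused bicycle. C9 is a stereocentre in the product, drawn as a single configuration, with a hydrogen, C6, N5 and a ring methylene as its four neighbours. Nothing was optimised in a solvent model: the gas-phase geometries are kept, and the energy in such a model is computed on them as they are; the zero of every barrier is the separated molecules; every barrier here is an electronic energy at B3LYP-D3(BJ)/def2-SVP. For this step the calculation gives a barrier of 7.9 kcal/mol in the gas phase and of 7.5 kcal/mol in a conductor-like polarizable continuum model of acetonitrile; the shift with the change of medium is -0.4 kcal/mol. Taking the 63 counted steps of the class together, the shifts centre on a median of +3.7 kcal/mol, with eight of ten inside +2.4 kcal/mol to +4.8 kcal/mol; this step is not one of the counted; it lies below that span; like most steps that carry a note of their own, this step was left out of the count. As for a further step of this class, add 3.7 kcal/mol to its barrier in the gas phase to estimate the one in the conductor-like model of acetonitrile; the margin on that is 1.3 kcal/mol (so far does the span reach from its median); no error of a continuum model is in that margin, only the spread of the shift. Worked through for this step, 7.9 kcal/mol plus 3.7 kcal/mol equals 11.6 kcal/mol; the calculation in the conductor-like model of acetonitrile gives 7.5 kcal/mol; the gap, 4.1 kcal/mol, lies outside the margin; had nothing been added, only 0.4 kcal/mol would lie between the two: this step is served better without the rule.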